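Look with me at this step: `C[C:8](=[CH2:5])/[CH:6]=[CH:4]\[CH:9]=[CH:3]/[CH2:11]C(F)(F)F>>C/[C:8]([CH3:5])=[CH:6]/[CH:4]=[CH:9]\[CH:3]=[CH:11]\C(F)(F)F`. The forecaster thought at once that H11 would have to travel from C11 to C5 along the chain of seven atoms C5, C8, C6, C4, C9, C3, C11.

You can read that chain straight off the drawing. On the left, C11 is a saturated carbon that bears H11 and the trifluoromethyl group. At the other end, C5 is a terminal methylene group on C8, and C8 also carries a methyl group. In the drawing, H11-C11 breaks and H11-C5 forms. C8-C5, C4-C6 and C3-C9 each drop to a single bond, while C6-C8, C9-C4 and C11-C3 each rise to a double bond. The step drawn here, read from left to right, is a [1,7]-sigmatropic hydrogen shift.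

What should such a move cost? The forecaster pictured the chain coiling until both ends came within reach of the one hydrogen. It reasoned that this coiling and the partial breaking of a carbon-hydrogen bond would set the barrier. The forecaster expected the polarizing trifluoromethyl group to ease that barrier somewhat. It argued that a downhill drive should ease it as well.

And where should you look for the hydrogen at the saddle point? The forecaster expected H11 close to midway between C11 and C5. It guessed that the breaking bond would be a little shorter than the forming one. The forecaster judged that the bond changes would be nearly symmetric. It concluded that the transition state would be central.

Turn now to the calculation: energies are given in free energy (low modes after Grimme, 1 M) at ωB97M-V/def2-TZVP//B3LYP-D3(BJ)/def2-SVP in the gas phase, unless something else is named, and a barrier is counted from the reactant at its lowest located minimum. How high is the climb? The calculation gives a barrier of 23.0 kcal/mol in free energy (low modes after Grimme, 1 M) above the reactant at its lowest located minimum at ωB97M-V/def2-TZVP//B3LYP-D3(BJ)/def2-SVP in the gas phase. The blind forecast of 25.0 kcal/mol for the barrier in free energy (low modes after Grimme, 1 M) above the reactant at its lowest located minimum at ωB97M-V/def2-TZVP//B3LYP-D3(BJ)/def2-SVP in the gas phase was 2.0 kcal/mol too high, which counts as a hit. Over the whole step there is a reaction energy in free energy (low modes after Grimme, 1 M) between the separate, relaxed molecules of the two sides at ωB97M-V/def2-TZVP//B3LYP-D3(BJ)/def2-SVP in the gas phase that comes to -5.1 kcal/mol.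

Next, the distances around the moving hydrogen. Two reference points come from the ends of the path: H11-C11 at 1.10 Å at the reactant end of the path and H11-C5 at 1.11 Å at the product end of the path. At the saddle point, the optimised structure has H11-C11 at 1.37 Å at the transition state. The forecast of 1.40 Å for H11-C11 was 0.03 Å too long, which counts as a hit. On the receiving side, you find H11-C5 at 1.37 Å. The forecast of 1.46 Å for H11-C5 was 0.09 Å too long, which counts as a hit. Put the two side by side: H11-C5 at the transition state, 1.37 Å, and H11-C11, 1.37 Å, are about the same.

One note on the terms that come next: the charges are IAO charges and the bond orders are of Wiberg's kind, in the IAO basis, at B3LYP-D3(BJ)/def2-SVP. The hydrogen stands between H11-C5 with a bond order of 0.45 at the transition state and H11-C11 with a bond order of 0.45. Along the chain, the bonds drawn double on the right show C11-C3 with a bond order of 1.31, C9-C4 with a bond order of 1.39 and C6-C8 with a bond order of 1.39. Their neighbours, drawn double on the left, show C3-C9 with a bond order of 1.48, C4-C6 with a bond order of 1.45 and C8-C5 with a bond order of 1.36.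

What about the charges? For the hydrogen, the calculation has a charge of 0.16 e on H11 at the reactant end of the path and a charge of 0.16 e on H11 at the transition state. The carbon it leaves has a charge of -0.29 e on C11 at the reactant end of the path and a charge of -0.25 e on C11 at the transition state. The receiving carbon has a charge of -0.30 e on C5 at the reactant end of the path and a charge of -0.34 e on C5 at the transition state.

So how far have the two bonds come? H11-C5 has made 48% of its change in bond order, and H11-C11 has made 51% of its change in bond order. The two forming and breaking bonds have made 49% of their change in bond order on average, with a synchronicity of 0.97 at the transition state. At the transition state, H11-C11 and H11-C5 are about equally far along, and along the path the bonds change in one stage. The blind forecast that the transition state would be central holds: the saddle point is central.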